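Question: for the rearrangement `[H]/N=[C:8]1/C[CH:2]1[O:6][C:4](=O)O>>[H]/N=[C:8](/C[CH:2]=[O:6])[C:4](=O)O`, what does a forecast made from the structures alone say about the saddle point and the barrier, and what does the calculation give?

The forecaster thought of a migration on seeing the structures: in its view the carboxyl group would shift from oxygen to carbon while the three-membered ring opens. The forecaster reasoned that the four reacting atoms would have to close a small cyclic arrangement, and it reasoned that such an arrangement should give poor overlap and a costly shift. Against that cost the forecaster pictured the opening of the small ring and the making of a carbonyl group as driving forces. It reasoned that the imine at C8 should help to spread the character developing there. The barrier was therefore expected to be tempered by these gains. The forecaster judged the product to be much the more stable side, and it expected a transition state around the middle. Both breaking bonds were expected to be stretched but not cleaved. The forecaster thought C8-C2 the weakest of the bonds, so it expected C8-C2 to be stretched more than C4-O6.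

Now the structures themselves. In the reactant `[H]/N=[C:8]1/C[CH:2]1[O:6][C:4](=O)O`, C8 and C2 are neighbours in the three-membered ring, C2 carries O6, and O6 carries C4 of the carboxyl group. In the product `[H]/N=[C:8](/C[CH:2]=[O:6])[C:4](=O)O`, the ring is open, C4 sits on C8, and C2 and O6 make an aldehyde group. So C4-C8 forms, C8-C2 breaks, C4-O6 breaks, and C2-O6 rises to a double bond. The reacting atoms C8, C2, O6 and C4 form a ring of four atoms at the saddle point.

For the geometry there, the calculation gives lengths of 2.01 Å for C4-C8 and 1.76 Å for C8-C2 and 1.79 Å for C4-O6 at the transition state. On what the next numbers mean: charges are IAO charges and bond orders are Wiberg bond orders in the IAO basis, at B3LYP-D3(BJ)/def2-SVP on the data set's geometries. The calculation assigns the forming bond a C4-C8 bond order of 0.33 at the transition state, and the two breaking bonds a C8-C2 bond order of 0.47 and a C4-O6 bond order of 0.40. The bond to the aldehyde oxygen shows a C2-O6 bond order of 1.17. On how far each has changed: C4-C8 has made 36% of its change in bond order, C8-C2 has made 50% of its change in bond order, and C4-O6 has made 61% of its change in bond order. So the guess that C8-C2 would be stretched more than C4-O6 does not hold. As an overall measure, on average the three forming and breaking bonds stand at 49% of their change in bond order.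

The next question is how high the saddle point stands. On the convention: unless something else is named, an energy here is an electronic energy at B3LYP-D3/TZVP in the gas phase, and a barrier is counted from the reactant as the data set optimised it on its own. The saddle point and the energies, at B3LYP-D3/TZVP, come from the RGD1 data set, which assigned the saddle point to this reaction with a trained classifier and reports no path followed from it at a DFT level; ours, on the data set's geometries, are the bond orders and charges, at B3LYP-D3(BJ)/def2-SVP. The calculation gives a barrier of 68.4 kcal/mol in electronic energy at B3LYP-D3/TZVP in the gas phase (above the reactant as the data set optimised it on its own). For the two sides it gives a reaction energy in electronic energy at B3LYP-D3/TZVP in the gas phase (between the molecules of the two sides, each as the data set optimised it on its own) that comes to -28.6 kcal/mol. The way back has a reverse barrier of 97.0 kcal/mol in electronic energy at B3LYP-D3/TZVP in the gas phase (above the product as the data set optimised it on its own).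

The verdicts, item by item. On the position of the saddle point: the blind forecast that the transition state would be central holds: the transition state is central. On the ring bond: the blind forecast of 2.05 Å for C8-C2 at the transition state was 0.29 Å too long. On the carbon-oxygen bond: the forecast of 1.95 Å for C4-O6 was 0.16 Å too long. On the height: the blind forecast of 43.0 kcal/mol for the barrier in electronic energy at B3LYP-D3/TZVP in the gas phase (above the reactant as the data set optimised it on its own) was 25.4 kcal/mol too low.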